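`c1cc([C:7]#[N+:9][S-:4])ccc1C1CC1.Cl[C:1]#[CH:8]`

The bonds to be made are C7-C8 and S4-C1, in `c1cc([C:7]#[N+:9][S-:4])ccc1C1CC1.Cl[C:1]#[CH:8]>>Cl[c:1]1[s:4][n:9][c:7](-c2ccc(C3CC3)cc2)[cH:8]1`. As drawn, from left to right, this step is a 1,3-dipolar cycloaddition of a nitrile sulfide to an alkyne.

The left side holds two molecules. One is the nitrile sulfide, a chain of three atoms, C7, N9 and S4, with a triple bond joining C7 and N9, a formal plus charge on N9 and a formal minus charge on S4. C7 carries a benzene ring, and a cyclopropyl group stands para to that attachment. The other molecule is chloroacetylene, with a triple bond joining C1 and C8; C1 bears the chlorine and C8 bears the hydrogen. The right side holds one molecule, built on a five-membered ring of C1, S4, N9, C7 and C8.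

The two ends of the alkyne differ, and the drawing pairs each with a particular end of the nitrile sulfide. C7-C8 forms between the carbon bearing the benzene ring and the carbon bearing the hydrogen. S4-C1 forms between the sulfur and the carbon bearing the chlorine, and this pairing closes the ring. Each of the four atoms C7, C8, S4 and C1 gains one new partner. The triple bonds between C7 and N9 and between C8 and C1 are drawn on the right side as ring bonds. The formal charges on N9 and S4 are gone from the drawing of the ring.

A single level serves throughout, B3LYP-D3(BJ)/def2-SVP in the gas phase, for geometries and harmonic frequencies too; both reaction energies are taken between the separate, relaxed molecules of the two sides, the reactant side's energy being taken off the product side's; in this class two molecules become one; 298.15 K, every species an ideal gas at 1 atm. A correction of +16.0 kcal/mol leads from this step's reaction energy of -83.5 kcal/mol in electronic energy to -67.5 kcal/mol in free energy. +13.4 kcal/mol is the entropy term by itself: two freely moving molecules have become one, which trades translation and rotation for vibration; the rest of the correction, +2.6 kcal/mol, is zero-point energy and thermal enthalpy. Leaving the class aside and counting all 22,021 computed steps in which two molecules become one, none larger than 28 non-hydrogen atoms, the median correction is +18.1 kcal/mol, four in five from +16.1 kcal/mol to +19.7 kcal/mol; for a similar step of a class not counted here: add 18.1 kcal/mol to its electronic reaction energy; margin 2.0 kcal/mol. That margin comes from the classes counted, most of them cycloadditions, and does not hold for every class: many steps that join two molecules add only about 15 kcal/mol. The 396 steps counted for this class have their median correction at +17.4 kcal/mol, and four in five of the corrections lie between +15.9 kcal/mol and +19.4 kcal/mol; this step's own correction lies inside that range. To estimate the reaction energy in free energy of a further step of this class, add 17.4 kcal/mol to its electronic reaction energy and allow 2.0 kcal/mol, that range's farthest reach from its median; what the margin covers is the correction's spread, not the error of a reaction energy. On this step, by the count of molecules alone, -83.5 kcal/mol plus 18.1 kcal/mol gives -65.4 kcal/mol, 2.1 kcal/mol from the computed -67.5 kcal/mol: outside the count's margin of 2.0 kcal/mol. Worked with the class's median, -83.5 kcal/mol plus 17.4 kcal/mol comes to -66.1 kcal/mol, 1.4 kcal/mol from the computed -67.5 kcal/mol, inside the class's margin of 2.0 kcal/mol; the nearer estimate is the class's.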